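Let us start with what the drawing gives us: `C[C:7]1=[CH:3][CH:9]=[CH:6]C1.FC(F)[CH:5]=[O:1]>>C[C@:7]12C[C@H:6]([CH:9]=[CH:3]1)[C@H:5](C(F)F)[O:1]2`. The ring `C[C:7]1=[CH:3][CH:9]=[CH:6]C1` has a methyl group on C7, and C6 at the other end of the diene has none. The aldehyde `[O:1]=[CH:5]C(F)F` brings C5 and O1, with the difluoromethyl group standing on C5. C6-C5 forms and C7-O1 forms, and a new ring closes. In our second member the ring stays as it is and the aldehyde is `[O:1]=[CH:5]c1ncco1`, with an oxazol-2-yl group on C5. So the change sits directly on an atom that takes a new bond.

What should that change do? The forecaster reasoned that the ring would be rich in electrons and that the barrier would hang on how electrophilic the carbonyl would be. It reasoned that the two fluorines would pull density out of the carbonyl and leave no conjugation in the aldehyde to give up. It argued that the oxazol-2-yl group would withdraw mostly by conjugation. That conjugation should stabilise the starting aldehyde as much as the transition state, and part of it should be lost with the pyramidalization of C5. The forecaster expected the difluoromethyl member to have the lower barrier, and it guessed a figure for the gap to the oxazol-2-yl member.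

What follows is electronic energy at ωB97M-V/def2-TZVP on geometries from B3LYP-D3(BJ)/def2-SVP in the gas phase, with each barrier counted from the separated molecules, wherever nothing else is named. The blind forecast that the difluoromethyl member would have the lower barrier holds: the barrier in electronic energy above the separated molecules at ωB97M-V/def2-TZVP//B3LYP-D3(BJ)/def2-SVP in the gas phase for the difluoromethyl member, 9.4 kcal/mol, is lower than that for the oxazol-2-yl member, 13.2 kcal/mol. On the size of the gap, the blind forecast of 2.5 kcal/mol for the gap by which the difluoromethyl member would lie below the other, both barriers taken in electronic energy above the separated molecules at ωB97M-V/def2-TZVP//B3LYP-D3(BJ)/def2-SVP in the gas phase, came out 1.3 kcal/mol too small, which counts as a hit. Written as one step from member to member, the barrier in electronic energy above the separated molecules at ωB97M-V/def2-TZVP//B3LYP-D3(BJ)/def2-SVP in the gas phase of the oxazol-2-yl member lies 3.8 kcal/mol above that of the difluoromethyl member. We add a second line to the board: the barrier in electronic energy above the separated molecules at B3LYP-D3(BJ)/def2-SVP in the gas phase for the difluoromethyl member, 5.5 kcal/mol, is lower than that for the oxazol-2-yl member, 11.3 kcal/mol.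

Now the transition states, one bond at a time. The group stands on C5, and the bond to ask about next is the one that C5 makes with C6. C6-C5 at the transition state of the difluoromethyl member, 1.94 Å, is shorter than that bond at the transition state of the oxazol-2-yl member, 1.98 Å. Then we cross to the other new bond, at the oxygen. C7-O1 at the transition state of the difluoromethyl member, 2.18 Å, is longer than that bond at the transition state of the oxazol-2-yl member, 2.03 Å.

One convention before we go on: by bond order is meant the Wiberg bond order in the IAO basis, by charge the IAO charge, at B3LYP-D3(BJ)/def2-SVP. Taking the difluoromethyl member alone, at the transition state of the difluoromethyl member, C6-C5 is further along than C7-O1. For the place of the saddle point on the path, the transition state is central in both members. Turning to the reacting carbons, the two members are about the same in the charge on C6, the charge on C7 and the charge on C5, all at the transition state. The oxygen carries a charge of -0.49 e on O1 at the transition state of the difluoromethyl member, beside a charge of -0.47 e on O1 at the transition state of the oxazol-2-yl member.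

The difluoromethyl member closes to `C[C@@]12C=C[C@@H](C1)[C@H](C(F)F)O2` and the oxazol-2-yl member to `C[C@]12C=C[C@H](C1)[C@@H](c1ncco1)O2`. For these two ends of the path, the reaction energy in electronic energy between the separate, relaxed molecules of the two sides at ωB97M-V/def2-TZVP//B3LYP-D3(BJ)/def2-SVP in the gas phase for the difluoromethyl member, -21.2 kcal/mol, is lower than that for the oxazol-2-yl member, -14.9 kcal/mol.

How does the barrier go with the C7-O1 distance at the transition state?

In this pair the lower barrier in electronic energy above the separated molecules at ωB97M-V/def2-TZVP//B3LYP-D3(BJ)/def2-SVP in the gas phase goes with the longer C7-O1 distance at the transition state.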